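The forecaster had the drawn structures, the list of bonds that change, the level, the medium and the question; it had no number from the calculation. Nothing in a drawing says how high the climb is or how far each bond has gone at the top of it. Here is the step: `C[C@H:6]1[O:7][C:3](=O)[CH2:8][CH:4]=[C:5]1C1CC1>>C/[CH:6]=[C:5](\C1CC1)[CH:4]=[CH2:8].O=[C:3]=[O:7]`.

As drawn, from left to right, this step is a retro-hetero-Diels-Alder loss of carbon dioxide from a 3,6-dihydro-2-pyranone to a diene.

A chemist's eye goes to the ring, which has six members in the reactant. Reading round it, C6 carries the methyl group and is bonded to O7, O7 to the carbonyl carbon C3, C3 to the methylene carbon C8, and C8 to C4. A double bond joins C4 to C5, and C5 carries the cyclopropyl group and closes back onto C6. To reach the products, C8-C3 and C6-O7 break. C8-C4 and C5-C6 each rise to a double bond, C4-C5 drops to a single bond, and O7-C3 rises to a double bond. Carbon dioxide is the small piece that leaves, and the four carbons C6, C5, C4 and C8 stay joined as a chain with the methyl and cyclopropyl groups still on it.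

Three things had to be guessed from the drawing: the height of the barrier, the lengths of the two breaking bonds at the transition state, and where that state lies on the path. The forecaster reasoned that C6-O7 would give way more readily than C8-C3. It expected positive character on C6 to spread over C5 and C4 with help from the cyclopropyl group, an idea that is probably mistaken in part, as an allylic charge sits mainly on the ends, C6 and C4, and gets little help from a group on the middle carbon, C5. It reasoned that cleaving C8-C3 would leave negative character on C8. The forecaster expected C6-O7 to be the shorter of the two stretched bonds at the transition state and C8-C3 the longer, lagging one. Both should be stretched well past their starting lengths, and both should still be some way from separated. On the height, the forecaster reasoned that a strong carbon-oxygen bond would have to break. By its reasoning, the methyl and cyclopropyl groups should ease that climb. It expected the two sides of the reaction to be close to even in energy, so the transition state should be central.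

Then come the calculated energies. Energies are given in electronic energy at ωB97M-V/def2-TZVP//B3LYP-D3(BJ)/def2-SVP in the gas phase, unless something else is named, and a barrier is counted from the reactant at its lowest located minimum. For the overall balance of the step, the calculation gives a reaction energy of 5.3 kcal/mol in electronic energy between the separate, relaxed molecules of the two sides at ωB97M-V/def2-TZVP//B3LYP-D3(BJ)/def2-SVP in the gas phase. What a synthetic chemist asks next is the height of the climb. In the calculation, the barrier in electronic energy above the reactant at its lowest located minimum in the gas phase, always with the saddle point and the minima on both sides as optimised at B3LYP-D3(BJ)/def2-SVP, comes to 37.5 kcal/mol at B3LYP-D3(BJ)/def2-SVP, 44.3 kcal/mol at M06-2X/def2-TZVP, 40.6 kcal/mol at ωB97X-D/6-311+G(d,p), 41.8 kcal/mol at ωB97X-D/def2-TZVP and 42.9 kcal/mol at ωB97M-V/def2-TZVP. The blind forecast of 36.0 kcal/mol for the barrier in electronic energy above the reactant at its lowest located minimum at ωB97M-V/def2-TZVP//B3LYP-D3(BJ)/def2-SVP in the gas phase lies 6.9 kcal/mol under the calculated value.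

The geometry comes next, one breaking bond at a time. On the carbon-carbon side, the path opens with C8-C3 measuring 1.52 Å at the reactant end of the path and reaches C8-C3 measuring 1.76 Å at the transition state. The forecast of 2.22 Å for C8-C3 is 0.46 Å longer than the calculated value. On the carbon-oxygen side, the optimised structures have C6-O7 measuring 1.44 Å at the reactant end of the path and C6-O7 measuring 2.22 Å at the transition state. The forecast of 2.08 Å for C6-O7 is 0.14 Å shorter than the calculated value and counts as a hit. But the guess that C6-O7 would be shorter than C8-C3 at the transition state does not hold: C6-O7 is the longer bond.

How far has each bond come at the top? By bond order is meant the Wiberg bond order in the IAO basis, by charge the IAO charge, at B3LYP-D3(BJ)/def2-SVP. The bond order of C6-O7 at the transition state, 0.25, is smaller than that of C8-C3, 0.63. The remaining ring bonds show a bond order of 1.29 for C8-C4 at the transition state, a bond order of 1.41 for C5-C6 and a bond order of 1.51 for O7-C3. The old ring double bond shows a bond order of 1.42 for C4-C5. On the oxygen that leaves the ring, the calculation assigns a charge of -0.34 e on O7 at the reactant end of the path and a charge of -0.46 e on O7 at the transition state.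

That leaves the course of the path and the place of the top on it. The path runs in one stage. Along the path C6-O7 changes before C8-C3. C8-C3 stands at 35% of its change in bond order at the transition state, and C6-O7 stands at 72% of its change in bond order. The timing of the two bonds comes out as a synchronicity of 0.65 at the transition state. The two breaking bonds have made 54% of their change in bond order on average at the transition state. The blind forecast that the transition state would be central holds: the transition state is central.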